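`F[C:3]F.C[C:1](Cl)=[CH2:9]>>C[C@@:1]1(Cl)[C:3](F)(F)[CH2:9]1`

`F[C:3]F.C[C:1](C)=[CH2:9]>>C[C:1]1(C)[C:3](F)(F)[CH2:9]1`

Taken from left to right as drawn, the one reaction is an addition of a singlet carbene to an alkene (cyclopropanation) and so is the other.

A single group separates the two reactions: the chlorine on C1 of the chloro member is a methyl group in the methyl member. On the left-hand side of each reaction stand two separate molecules: the carbene, whose carbon C3 bears two fluorines, and an alkene with a double bond between C1 and the methylene carbon C9. On the right-hand side stands one molecule, built around a three-membered ring. That ring is made of C1, C3 and C9. The right-hand side has two bonds that the left-hand side does not have, C3-C9 and C3-C1, and these close the ring. C9-C1 drops to a single bond, and no bond is gone altogether. The changed group stands directly on C1, an atom whose bonds change: on an alkene carbon on the left-hand side, on a ring carbon on the right-hand side.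

The four reaction energies are electronic energies, computed for the gas phase; one definition serves both members: right-hand side less left-hand side, taken between the separate, relaxed molecules of the two sides; the same structures, those optimised at B3LYP-D3(BJ)/def2-SVP, are used at both levels; which member has the lower, that is the more negative, reaction energy is said only for differences above 1.0 kcal/mol.

The chloro member's reaction energy at M06-2X/def2-TZVP amounts to -49.2 kcal/mol, the methyl member's to -53.8 kcal/mol: a difference of 4.6 kcal/mol, and the methyl member lies lower.

At ωB97M-V/def2-TZVP, -46.0 kcal/mol is computed as the reaction energy of the chloro member, -50.1 kcal/mol as that of the methyl member: the methyl member is lower in reaction energy by 4.1 kcal/mol.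

The difference, the methyl member's reaction energy less the chloro member's, is itself a reaction energy: that of a formal exchange, the methyl member's reaction run forwards and the chloro member's run backwards.

From M06-2X/def2-TZVP to ωB97M-V/def2-TZVP, +3.2 kcal/mol is the shift of the chloro member's reaction energy and +3.7 kcal/mol that of the methyl member's; the difference reads -4.6 kcal/mol at M06-2X/def2-TZVP and -4.1 kcal/mol at ωB97M-V/def2-TZVP and so changes by 0.5 kcal/mol.

For this class the count runs over 106 pairs, which draw on 78 reactions: this change of level shifts a reaction energy by 2.7 kcal/mol and the difference within a pair by 0.2 kcal/mol, median sizes; in eight pairs out of ten the difference changes by at most 0.5 kcal/mol; ranking is possible at M06-2X/def2-TZVP for 64 pairs: at ωB97M-V/def2-TZVP the ranking comes out the same in 57, opposite in none, too close to call in 7; this pair is part of that count.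

Given a further pair from this class, the difference at ωB97M-V/def2-TZVP can be put equal to the one at M06-2X/def2-TZVP, a rule that is off by 0.5 kcal/mol or less eight times out of ten; the ranking is kept in 57 of 64 ranked pairs; one reaction energy alone shifts by 2.7 kcal/mol in the median, at least double the 0.2 kcal/mol of a difference; what is measured is the change of level, not the error of either level.

In this pair the difference changes by 0.5 kcal/mol, within the rule's 0.5 kcal/mol; the ranking is the same both times: the methyl member lies lower at M06-2X/def2-TZVP and at ωB97M-V/def2-TZVP.

How often such an estimate holds was counted on some computed cases of the class; for further cases it may hold less often.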